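The forecaster in this case saw the drawn structures, the bonds that change, the level and the medium; it saw no energy, length or bond order from the calculation. The reaction as drawn is `COC(=O)[C:3](C(=O)OC)([CH3:5])[O:2][C:4](C)=[O:1]>>COC(=O)[C:3](C(=O)OC)=[CH2:5].C[C:4](=[O:2])[OH:1]`. As drawn, from left to right, this step is an ester pyrolysis (syn elimination of an acid from a carboxylic or carbonic ester). In the reactant C3 carries two ester groups, the methyl carbon C5 and the acetate oxygen O2. O2 is joined to C4, whose carbonyl oxygen is O1, and H5 is one of the hydrogens of the methyl group. As drawn, H5-O1 forms, while H5-C5 and C3-O2 break. C5-C3 rises to a double bond, O2-C4 gains double-bond character and C4-O1 drops to a single bond. At the transition state the reacting atoms form a ring of six atoms.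

The forecaster reasoned that the tertiary centre C3 would ease the departure of the acetate. It thought that the two ester groups on C3 would make positive charge there unfavourable, and that these two influences would roughly offset each other. The forecaster argued that the methyl hydrogens on C5 would not be acidified, and that the proton transfer would still cost effort. The forecaster judged that this balance would set the height of the barrier. The hydrogen should stand about midway between C5 and O1 at the transition state, slightly closer to the oxygen. The transition state as a whole should be central along the path.

The optimised structures have H5-C5 at 1.10 Å at the reactant end of the path and H5-C5 at 1.30 Å at the transition state. The forecast of 1.35 Å for H5-C5 turned out 0.05 Å too long, which counts as a hit. On the oxygen side the calculation has H5-O1 at 0.99 Å at the product end of the path and H5-O1 at 1.31 Å at the transition state. The forecast of 1.25 Å for H5-O1 turned out 0.06 Å too short, which counts as a hit. For the departing oxygen the structures have C3-O2 at 1.43 Å at the reactant end of the path and C3-O2 at 1.98 Å at the transition state. The arrangement of the ring includes an angle H5-C5-C3-O2 of -1° at the transition state.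

A measure of bonding comes in here: by bond order is meant the Wiberg bond order in the IAO basis, by charge the IAO charge, at B3LYP-D3(BJ)/def2-SVP. Around the ring the calculation finds an H5-O1 bond order of 0.36 at the transition state, an H5-C5 bond order of 0.48 and a C3-O2 bond order of 0.36. The bonds whose drawn order changes stand at a C5-C3 bond order of 1.33, an O2-C4 bond order of 1.39 and a C4-O1 bond order of 1.44. The migrating hydrogen carries a charge of 0.15 e on H5 at the reactant end of the path and a charge of 0.27 e on H5 at the transition state. The departing oxygen carries a charge of -0.35 e on O2 at the reactant end of the path and a charge of -0.46 e on O2 at the transition state. H5-O1 has covered 48% of the way to its product bond order, and H5-C5 has covered 50% of the way to its product bond order. At the transition state, H5-C5 and H5-O1 are about equally far along. C3-O2 has covered 60% of the way to its product bond order at the transition state. The three forming and breaking bonds have made 53% of their change in bond order on average. The blind forecast that the transition state would be central holds: this is a central transition state. The path runs in one stage.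

That leaves the energies, and here energies are given in enthalpy at ωB97M-V/def2-TZVP//B3LYP-D3(BJ)/def2-SVP in the gas phase and a barrier is counted from the minimum at the reactant end of the path, unless something else is named. The overall step comes with a reaction energy of 4.4 kcal/mol between the minima at the two ends of the path, in enthalpy at ωB97M-V/def2-TZVP//B3LYP-D3(BJ)/def2-SVP in the gas phase. Turning to a continuum medium, the barrier, counted from the reactant at its lowest located minimum, moves by 0.9 kcal/mol on the way from the gas phase into a conductor-like polarizable continuum model of acetonitrile, at B3LYP-D3(BJ)/def2-SVP, in electronic energy: the two values count as about the same. With the second continuum model, the barrier, counted from the reactant at its lowest located minimum, rises by 1.2 kcal/mol on the way from the gas phase into the SMD (solvation model based on density) continuum model of acetonitrile, at B3LYP-D3(BJ)/def2-SVP, in electronic energy. In the calculation, with the saddle point and the minima on both sides kept as optimised at B3LYP-D3(BJ)/def2-SVP, the barrier in enthalpy above the minimum at the reactant end of the path in the gas phase comes to 41.4 kcal/mol at B3LYP-D3(BJ)/def2-SVP, 43.5 kcal/mol at PBE0-D3(BJ)/def2-SVP, 47.3 kcal/mol at ωB97X-D/def2-SVP, 46.9 kcal/mol at ωB97X-D/def2-TZVP and 47.5 kcal/mol at ωB97M-V/def2-TZVP. The blind forecast of 45.0 kcal/mol for the barrier in enthalpy above the minimum at the reactant end of the path at ωB97M-V/def2-TZVP//B3LYP-D3(BJ)/def2-SVP in the gas phase turned out 2.5 kcal/mol too low.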